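Which groups sit on or next to the reacting atoms of `C/[CH:2]=[CH:6]/[CH:10]=[CH:1]\[C:5](c1ccccn1)=[C:9]=[O:7]>>C[C@@H:2]1[CH:6]=[CH:10][CH:1]=[C:5](c2ccccn2)[C:9]1=[O:7]`? C2, the terminal carbon of the diene, bears a methyl group and one hydrogen. C9, the central ketene carbon, is bonded only to C5 and O7. C5, its neighbour, carries a pyridine ring, attached through the ring carbon next to the ring nitrogen. C6, C10 and C1 each bear one hydrogen.

As drawn, from left to right, this step is a six-electron ring closure of a dienylketene to a cyclohexa-2,4-dienone.

Which bonds change between these labelled atoms? C9-C2 forms, joining the ketene carbon to the terminal diene carbon. C6-C2 drops to a single bond, C10-C6 rises to a double bond, C1-C10 drops to a single bond, C5-C1 rises to a double bond, and C9-C5 drops to a single bond.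

What is new in the product `C[C@@H:2]1[CH:6]=[CH:10][CH:1]=[C:5](c2ccccn2)[C:9]1=[O:7]`? It has a ring of six carbons, closed by C9-C2. C2 is now a stereocentre with its methyl group and hydrogen, and C9 is a ring ketone carbon bearing O7.

On geometries from B3LYP-D3(BJ)/def2-SVP throughout: electronic energies in the gas phase, with barriers from the reactant at its lowest located minimum. +2.1 kcal/mol: by so much this step's barrier moves from B3LYP-D3(BJ)/def2-SVP, 8.6 kcal/mol, to B3LYP-D3(BJ)/def2-TZVP, 10.7 kcal/mol. That move has a median of +1.3 kcal/mol in its class (115 steps computed alike) and runs from +0.9 kcal/mol to +1.8 kcal/mol in eight of ten: this step lies over the upper end of that span. What carries over to a next step computed alike is the barrier at B3LYP-D3(BJ)/def2-SVP plus the class's median, with an allowance of 0.5 kcal/mol, as an estimate of the barrier at B3LYP-D3(BJ)/def2-TZVP: it held in eight of ten or more of these steps. This step's own barriers, 8.6 kcal/mol at B3LYP-D3(BJ)/def2-SVP and 10.7 kcal/mol at B3LYP-D3(BJ)/def2-TZVP, differ by 2.1 kcal/mol; the class's median added gives a sum of 9.9 kcal/mol, 0.8 kcal/mol away: outside the allowance. The 115 steps counted include this step.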